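`CC(C)[C:5]#[C:2][CH2:1][O:4][S:7]C(C)C`

Notes to self on this one. The ring to keep in view is the one the reacting atoms form at the saddle point: five atoms, running C1, C2, C5, S7, O4 and back to C1. The step as drawn: `CC(C)[C:5]#[C:2][CH2:1][O:4][S:7]C(C)C>>CC(C)[C:5](=[C:2]=[CH2:1])[S@:7](C(C)C)=[O:4]`. As drawn, from left to right, this step is a [2,3]-sigmatropic rearrangement of a propargylic sulfenate to an allenyl sulfoxide.

Reading the left side: C1 is a methylene joined to C2 and O4, O4 is joined to S7, and S7 carries an isopropyl group. C2 and C5 share the triple bond, and C5 carries the other isopropyl group. On the right, S7 is bonded to C5 and still holds O4. C5-S7 forms and C1-O4 breaks. C5-C2 drops to a double bond, C2-C1 rises to a double bond, and O4-S7 rises to a double bond.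

The saddle point and the minima on both sides were optimised at B3LYP-D3(BJ)/def2-SVP, and every other level is a single point on those geometries. What does each of those levels do to the barrier? How high is the barrier at each one? And what is the reaction energy at each?

For these notes, here the level is B3LYP-D3(BJ)/def2-SVP in the gas phase, energies are told in electronic energy and a barrier is measured from the reactant at its lowest located minimum, save where something else is named.

Shifts come first, one level at a time. With B3LYP-D3(BJ)/def2-SVP as the reference, PBE0-D3(BJ)/def2-SVP//B3LYP-D3(BJ)/def2-SVP moves the barrier, counted from the reactant at its lowest located minimum, by no more than 0.9 kcal/mol, in electronic energy in the gas phase: the two values count as about the same. Next, with B3LYP-D3(BJ)/def2-SVP as the reference, ωB97X-D/def2-SVP//B3LYP-D3(BJ)/def2-SVP gives a barrier, counted from the reactant at its lowest located minimum, that is 6.4 kcal/mol higher, in electronic energy in the gas phase. Moving on one basis set, with B3LYP-D3(BJ)/def2-SVP as the reference, ωB97X-D/6-311+G(d,p)//B3LYP-D3(BJ)/def2-SVP gives a barrier, counted from the reactant at its lowest located minimum, that is 4.3 kcal/mol higher, in electronic energy in the gas phase. The last level to note: with B3LYP-D3(BJ)/def2-SVP as the reference, M06-2X/6-311+G(d,p)//B3LYP-D3(BJ)/def2-SVP gives a barrier, counted from the reactant at its lowest located minimum, that is 5.9 kcal/mol higher, in electronic energy in the gas phase.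

Now the barriers themselves, in that same order. The reference comes out with a barrier of 21.8 kcal/mol at B3LYP-D3(BJ)/def2-SVP in the gas phase, in electronic energy, above the reactant at its lowest located minimum. The calculation then gives a barrier of 22.7 kcal/mol at PBE0-D3(BJ)/def2-SVP//B3LYP-D3(BJ)/def2-SVP in the gas phase, in electronic energy, above the reactant at its lowest located minimum. Next on my page stands a barrier of 28.2 kcal/mol at ωB97X-D/def2-SVP//B3LYP-D3(BJ)/def2-SVP in the gas phase, in electronic energy, above the reactant at its lowest located minimum. The entry behind that is a barrier of 26.1 kcal/mol at ωB97X-D/6-311+G(d,p)//B3LYP-D3(BJ)/def2-SVP in the gas phase, in electronic energy, above the reactant at its lowest located minimum. Closing the row, the computed value is a barrier of 27.7 kcal/mol at M06-2X/6-311+G(d,p)//B3LYP-D3(BJ)/def2-SVP in the gas phase, in electronic energy, above the reactant at its lowest located minimum.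

Now the reaction energies, again level by level. The reference has a reaction energy of 3.1 kcal/mol at B3LYP-D3(BJ)/def2-SVP in the gas phase, in electronic energy, between the reactant and the product, each at its lowest located minimum. The single point on the same structures yields a reaction energy of 2.1 kcal/mol at PBE0-D3(BJ)/def2-SVP//B3LYP-D3(BJ)/def2-SVP in the gas phase, in electronic energy, between the reactant and the product, each at its lowest located minimum. I also write down a reaction energy of 5.9 kcal/mol at ωB97X-D/def2-SVP//B3LYP-D3(BJ)/def2-SVP in the gas phase, in electronic energy, between the reactant and the product, each at its lowest located minimum. Then comes a reaction energy of 3.6 kcal/mol at ωB97X-D/6-311+G(d,p)//B3LYP-D3(BJ)/def2-SVP in the gas phase, in electronic energy, between the reactant and the product, each at its lowest located minimum. The final entry is a reaction energy of 6.6 kcal/mol at M06-2X/6-311+G(d,p)//B3LYP-D3(BJ)/def2-SVP in the gas phase, in electronic energy, between the reactant and the product, each at its lowest located minimum. Outside that comparison, for steps of this kind the more reliable ωB97M-V/def2-TZVP puts the reaction energy about 7 kcal/mol lower than ωB97X-D/6-311+G(d,p) does, which would make it about -3 kcal/mol for this step. In electronic energy the step is therefore downhill, not uphill. ωB97M-V/def2-TZVP also gives this step a barrier of 23.5 kcal/mol.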